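Which bonds have to be made and which broken, named by their atom labels, in `C/[CH:2]=[N+:5](/C)[O-:8].FC(F)(F)[CH:6]=[O:9]>>C[C@H:2]1[N:5](C)[O:8][C@@H:6](C(F)(F)F)[O:9]1`?

As drawn, from left to right, this step is a 1,3-dipolar cycloaddition of a nitrone to a carbonyl group.

Two bonds form: C2-O9 joins the nitrone carbon to the carbonyl oxygen, and O8-C6 joins the nitrone oxygen to the carbonyl carbon. No bond breaks as drawn: C2-N5 drops to a single bond, and O9-C6 drops to a single bond. One reactant is the nitrone, a chain of three atoms, C2, N5 and O8, with a double bond between C2 and N5. In this molecule N5 carries a formal positive charge and O8 a formal negative charge. C2 bears a methyl group, and N5 bears a methyl group of its own. The other reactant is trifluoroacetaldehyde, whose carbonyl group is the double bond between C6 and O9. C6 bears the trifluoromethyl group. The product is one neutral molecule built on a saturated five-membered ring, whose atoms run C2, N5, O8, C6, O9 and back to C2. The formal charges on N5 and O8 are gone from this structure. C2 and C6 are stereocentres in the product, each drawn with a defined configuration.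

Throughout this class two molecules become one; everything here is at B3LYP-D3(BJ)/def2-SVP in the gas phase, the geometries and harmonic frequencies too; both reaction energies are taken between the separate, relaxed molecules of the two sides, the reactant side's energy being taken off the product side's. This step's reaction energy is -25.5 kcal/mol in electronic energy and -21.1 kcal/mol with zero-point energy: a correction of +4.4 kcal/mol. Every vibration keeps some energy even at absolute zero, its zero-point energy; where two molecules join, part of their translation and rotation turns into new vibrations, which add to the product side's zero-point energy. Over 22,029 computed steps of every class in which two molecules become one (up to 28 non-hydrogen atoms), +4.5 kcal/mol is the median correction, and from +3.4 kcal/mol to +5.6 kcal/mol lie four in five; for a similar step of a class not counted here: add 4.5 kcal/mol to its electronic reaction energy; margin 1.1 kcal/mol. That count is mostly of cycloadditions, though, and a whole class of any kind can lie outside its margin. +3.9 kcal/mol is the median correction of 36 counted steps of this one class; four in five of them lie from +3.4 kcal/mol to +4.5 kcal/mol; this step lies inside that range. The finer rule puts the reaction energy with zero-point energy of a further step of the class at its electronic reaction energy plus 3.9 kcal/mol, margin 0.6 kcal/mol, that range's farthest reach from its median; the two margins come from how far the corrections scatter; the error of the level itself is in neither. Here the rule by the count of molecules yields -21.0 kcal/mol and the calculation -21.1 kcal/mol: a gap of 0.1 kcal/mol, inside that rule's margin of 1.1 kcal/mol. By the class's rule the estimate is -25.5 kcal/mol plus 3.9 kcal/mol, or -21.6 kcal/mol: a gap of 0.5 kcal/mol to the computed -21.1 kcal/mol, inside that rule's margin of 0.6 kcal/mol; of the two the rule by the count of molecules lands nearer.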